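Look at the two molecules before anything else. The first is `COC(=O)[N-:4][N+:1](C)=[CH2:5]`. Its nitrogen N4 carries the formal negative charge and is bonded to the carbonyl carbon of a methyl carbamate group. Next to it stands N1, with the formal positive charge, a methyl group, and a double bond to the methylene carbon C5. The second molecule is `Cl[C:8]#[CH:9]`, an alkyne whose carbon C8 bears a chlorine and whose carbon C9 bears a hydrogen.

What has to happen to reach `COC(=O)[N:4]1[N:1](C)[CH2:5][CH:9]=[C:8]1Cl`? Two new bonds are drawn. C5-C9 forms, and N4-C8 forms. You can follow the ring as drawn in the product: N4, N1, C5, C9, C8 and back to N4, which makes five atoms. Inside it, C5-N1 drops to a single bond, and C9-C8, drawn triple in the alkyne, is drawn double in the product. The chlorine ends up on the ring carbon beside the carbamate nitrogen.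

The saddle point and the minima on both sides were optimised at B3LYP-D3(BJ)/def2-SVP, and the other levels were applied to those structures as single points. Two questions are open for you. How high is the barrier of this step? And by how much does that number differ between these levels?

You need a convention before any energy, and it is this: unless something else is named, an energy here is an electronic energy at B3LYP-D3(BJ)/def2-SVP in the gas phase, and a barrier is counted from the separated molecules.

Take the shifts before the barriers, one level after another. To start with, set against B3LYP-D3(BJ)/def2-SVP, M06-2X/6-311+G(d,p)//B3LYP-D3(BJ)/def2-SVP raises the barrier, counted from the separated molecules, by 3.8 kcal/mol, both in electronic energy in the gas phase. Now go on to the second name. Here, set against B3LYP-D3(BJ)/def2-SVP, ωB97X-D/def2-SVP//B3LYP-D3(BJ)/def2-SVP raises the barrier, counted from the separated molecules, by 2.9 kcal/mol, both in electronic energy in the gas phase. What about the same name with the other basis set? For that one, set against B3LYP-D3(BJ)/def2-SVP, ωB97X-D/def2-TZVP//B3LYP-D3(BJ)/def2-SVP raises the barrier, counted from the separated molecules, by 6.6 kcal/mol, both in electronic energy in the gas phase.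

Now the barriers themselves, in the same order of levels. For this saddle point the calculation finds that, with the saddle point and the minima on both sides kept as optimised at B3LYP-D3(BJ)/def2-SVP, the barrier in electronic energy above the separated molecules in the gas phase comes to 3.1 kcal/mol at B3LYP-D3(BJ)/def2-SVP, 6.9 kcal/mol at M06-2X/6-311+G(d,p), 6.0 kcal/mol at ωB97X-D/def2-SVP and 9.7 kcal/mol at ωB97X-D/def2-TZVP.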